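`C=C(C)[C@H]1CC=C(C)[C@@]2([OH:5])[C@@H]1[C@H](c1cccc3ccccc13)O[C@@H]2C(=O)OC.CN(C)c1cc[n+:2]([C:3](C)=O)cc1.CC(C)C(=O)[O-:8]`

How high is the barrier to this step, and what does its transition state look like around C3 and H5?

The reaction as drawn is `C=C(C)[C@H]1CC=C(C)[C@@]2([OH:5])[C@@H]1[C@H](c1cccc3ccccc13)O[C@@H]2C(=O)OC.CN(C)c1cc[n+:2]([C:3](C)=O)cc1.CC(C)C(=O)[O-:8]>>C=C(C)[C@H]1CC=C(C)[C@@]2([O:5][C:3](C)=O)[C@@H]1[C@H](c1cccc3ccccc13)O[C@@H]2C(=O)OC.CC(C)C(=O)[OH:8].CN(C)c1cc[n:2]cc1`

What happens here is an acyl transfer from an acyl pyridinium ion to an alcohol, with a carboxylate taking the proton.

What do the drawn structures offer? In the substrate, O5 carries H5 and stands on a ring carbon bound to three other carbons. That carbon belongs to two rings: a six-membered carbocycle with one ring double bond, and a five-membered ring that holds one oxygen. The carbon next to it in the five-membered ring bears the ester group, and the other neighbour of the ring oxygen bears the naphthyl group. In the acetyl dimethylaminopyridinium, C3 is the carbonyl carbon of the acetyl group. It is bonded to N2, the ring nitrogen with the formal positive charge, and the dimethylamino group stands opposite N2 on the ring. In the isobutyrate, O8 carries the formal negative charge.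

At C3, O5-C3 forms and C3-N2 breaks. At the hydrogen, H5-O8 forms and O5-H5 breaks. What separates O5 from C3 at the saddle? What separates H5 from each of its two oxygens? And what separates C3 from N2?

The optimised structure has O5-C3 at 2.07 Å and H5-O8 at 1.09 Å and C3-N2 at 1.52 Å and O5-H5 at 1.38 Å at the saddle. Beside those lengths stand the bonds that break, with C3-N2 measuring 1.47 Å at the path's start and O5-H5 at 1.02 Å at the reactant end. The new bonds appear with O5-C3 measuring 1.36 Å at the product end and H5-O8 at 0.98 Å at the end of the path.

Lengths alone leave open what each contact is worth as a bond. GFN2-xTB supplied the bond orders, of Wiberg's kind. Which oxygen holds H5 at the saddle? The two contacts of the hydrogen come out with an H5-O8 bond order of 0.60 at the transition state and an O5-H5 bond order of 0.23. And what binds C3, caught between N2 and O5? Its two contacts carry a C3-N2 bond order of 0.83 and an O5-C3 bond order of 0.27.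

That leaves the energy, and what has to be known is the height of the barrier.

Both energies and geometries were produced by a neural network potential named OrbMol v2. The potential aims to copy ωB97M-V/def2-TZVPD. A small network taught on like steps at the potential's target DFT level adjusted the electronic energies and left the geometries unchanged. For the energies, the scale is gas-phase electronic energy, from the starting minimum; in that minimum the molecules form one complex.

The step faces a 6.8 kcal/mol barrier. And where does it finish? Its balance is an energy of reaction of -15.5 kcal/mol, between the minima at either end, with the products still together as one complex. A single arrangement and conformer of the partners was followed, and a lower one may exist. Electronic energies include no zero-point energy, while a hydrogen moves in this step. The path ends with the pyridine off the carbon, and a shallow adduct in between cannot be ruled out at the reference level.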